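The reacting atoms of `O=[C:1]1[NH:2]C[CH:3]=[CH:4][CH2:7]1>>O=[C:1]=[N:2]C[CH2:3][CH:4]=[CH2:7]` sit in an amide group, a ring methylene group and a ring double bond. A carbon-hydrogen bond forms, a carbon-carbon bond breaks, a hydrogen-nitrogen bond breaks, a carbon-carbon single bond becomes a double bond, a carbon-nitrogen single bond becomes a double bond and a carbon-carbon double bond becomes a single bond: this step and the other members of its class, steps that start from one molecule, taken from two public data sets and computed anew, share this pattern of bonds. The class takes in which changing bonds share an atom and leaves out all else in a structure; in size the members go up to 10 non-hydrogen atoms.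

What does the reactant carry at these atoms? It is a lactam, with C1, N2, an unlabelled methylene carbon, C3, C4 and C7 in a ring of six atoms. C1 is the carbonyl carbon, bonded to its oxygen, to N2 and to C7. N2 bears H2 and the unlabelled methylene group, which links it to C3. C3 and C4 each bear one hydrogen and share the double bond. C7 is a methylene carbon between C4 and C1.

Which bonds change? C1-C7 breaks, which opens the ring. N2-H2 breaks and C3-H2 forms in the same step. C1-N2 rises to a double bond, C7-C4 rises to a double bond, and C4-C3 drops to a single bond. At the saddle point, H2, N2, C1, C7, C4 and C3 form a ring of six atoms.

What is new in the product? It is an open chain with an isocyanate group at one end and a terminal alkene at the other. C1 bears only its oxygen and N2, N2 bears no hydrogen, C3 has gained H2, and C7 stands as a methylene end on C4.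

Geometries from B3LYP-D3(BJ)/def2-SVP; on them electronic energies in the gas phase, barriers from the minimum at the reactant end of the path.

The barrier of this step: 90.2 kcal/mol at M06-2X/def2-TZVP; 89.7 kcal/mol at ωB97M-V/def2-TZVP; the move, -0.5 kcal/mol. Of its class 62 steps are computed alike: for them that move has a median of +1.4 kcal/mol, and eight of ten lie between -0.2 kcal/mol and +2.1 kcal/mol: this step lies under the lower end of that span. The class moves by +1.4 kcal/mol in the median, by less than its allowance; on a single step the median may help or not; for a next step computed alike expect the barrier at ωB97M-V/def2-TZVP within 1.6 kcal/mol of its barrier at M06-2X/def2-TZVP plus the class's median: in the class itself that held for eight of ten or more of the steps. This step's own barriers, 90.2 kcal/mol at M06-2X/def2-TZVP and 89.7 kcal/mol at ωB97M-V/def2-TZVP, differ by 0.5 kcal/mol; the sum with the median, 91.6 kcal/mol, is 1.9 kcal/mol off, outside the allowance; on this step the median added makes the miss larger, not smaller. The 62 steps counted include this step.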